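`C[C:2](=[S:5])[O:3][c:7]1ccccc1-c1cccc(F)c1`

I start with what the drawing gives me. C2 carries a methyl group. C2 holds S5 by a double bond and O3 by a single bond. O3 links on to C7, a carbon of a benzene ring. The ring carbon next to C7 carries a second benzene ring, and that second ring bears a fluorine. S5 has one neighbour, C2. The path from S5 to C7 runs through C2 and O3. No atom carries a formal charge. Here is the step: `C[C:2](=[S:5])[O:3][c:7]1ccccc1-c1cccc(F)c1>>C[C:2]([S:5][c:7]1ccccc1-c1cccc(F)c1)=[O:3]`.

As drawn, from left to right, this step is a 1,3 shift of an aryl group from oxygen to sulfur in O-aryl thiono compounds.

Now I read the bonds off the two sides. On the right, C7 is bonded to S5, so C7-S5 forms. On the right, O3 has C2 as its one neighbour, so C7-O3 breaks. C2 stays bonded to both O3 and S5. O3-C2 rises to a double bond. C2-S5 drops to a single bond. The methyl group stays on C2 on both sides. The fluorine stays on its ring. The two benzene rings stay joined. C7 keeps its place in its ring. So C7 is the atom that changes partner, with O3 on the left and S5 on the right. I settle on that and turn to the path.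

The path has a single stage. Now I want numbers, and I fix the terms for them. What follows is electronic energy at B3LYP-D3(BJ)/def2-SVP in the gas phase, with each barrier counted from the minimum at the reactant end of the path, wherever nothing else is named. The bond orders are of Wiberg's kind, in the IAO basis.

I look at C7 and its two partners, S5 and O3. Once 2% of the stretch of the path in which the bonds change lies behind, the electronic energy at B3LYP-D3(BJ)/def2-SVP in the gas phase has come to 16.8 kcal/mol above the minimum at the reactant end of the path; C7-S5 measures 2.60 Å (bond order 0.06), C7-O3 measures 1.47 Å (0.90).

Where does the transition state lie? The transition state is reached at 50% of the stretch of the path in which the bonds change.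

What do C7-S5 and C7-O3 look like at that place? Once 50% of the stretch of the path in which the bonds change lies behind, the electronic energy at B3LYP-D3(BJ)/def2-SVP in the gas phase has come to 41.9 kcal/mol above the minimum at the reactant end of the path; C7-S5 measures 2.30 Å (bond order 0.53), C7-O3 measures 1.88 Å (0.43).

How high is the climb? The climb comes out as a barrier that comes to 41.9 kcal/mol in electronic energy above the minimum at the reactant end of the path at B3LYP-D3(BJ)/def2-SVP in the gas phase. Beside it stands a barrier that comes to 44.2 kcal/mol in electronic energy above the minimum at the reactant end of the path at ωB97M-V/def2-TZVP//B3LYP-D3(BJ)/def2-SVP in the gas phase.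

Is this transition state early, central or late? At the transition state the two forming and breaking bonds stand, on average, at 54% of their change in bond order; under 40% counts as early and over 60% as late, so it is central; the per cent of the stretch measures something else, the place on the way.

I stay with C7-S5 and C7-O3 on the far side of the top. Once 73% of the stretch of the path in which the bonds change lies behind, the electronic energy at B3LYP-D3(BJ)/def2-SVP in the gas phase has come to 33.8 kcal/mol above the minimum at the reactant end of the path; C7-S5 measures 2.15 Å (bond order 0.82), C7-O3 measures 2.09 Å (0.15).

What remains? From the point at 73% of that stretch the energy has 43.0 kcal/mol yet to fall to the minimum at the product end of the path. The calculation gives a -9.2 kcal/mol reaction energy in electronic energy between the minima at the two ends of the path at B3LYP-D3(BJ)/def2-SVP in the gas phase.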